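A: Look at `C[C@@:8]1([CH:5]=O)[CH:1]=[CH:7][CH:6]=[C:2]1C(F)F>>C[C:8]1=[C:2](C(F)F)[CH:6]=[CH:7][C@H:1]1[CH:5]=O`. The forecaster thought of the formyl group as the part on the move, and it reasoned that the group would hop from one ring carbon to the next.

B: Read the atoms for me.

A: The ring has five carbons. They run C8, C1, C7, C6, C2 and back to C8. On the left, C8 bears a methyl group and the formyl carbon C5, and C2 bears the difluoromethyl group. On the right, C5 sits on C1, which keeps a hydrogen, and C8 has become a ring alkene carbon. C5-C8 breaks and C5-C1 forms. C8-C2 and C7-C6 each rise to a double bond, while C1-C7 and C6-C2 each drop to a single bond. The step drawn here, read from left to right, is a [1,5]-sigmatropic shift of an acyl group around a cyclopentadiene ring.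

B: What made the forecaster think this shift would go?

A: The forecaster reasoned that a formyl group would be a good migrator, since its carbonyl pi system could accept electron density from the diene as the bond to C8 loosens. It reasoned that an alkyl group would need a greater barrier. The methyl group on C8 should help the departure from that carbon. The forecaster expected the difluoromethyl group on C2 to draw electron density and stabilise a ring growing negative. The forecaster concluded that these effects would make the step relatively easy.

B: And the saddle point?

A: The forecaster pictured C5 bridging C8 and C1 in one cyclic event. It expected a somewhat exothermic step, because the product would trade a fully substituted ring carbon for a tertiary one. It reasoned that the forming bond C5-C1 would stay somewhat longer than the breaking bond C5-C8. The forecaster judged that asymmetry small and expected a central transition state.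

B: Now the calculation. How high is the climb?

A: The height first. Unless something else is named, an energy here is an electronic energy at ωB97M-V/def2-TZVP on geometries from B3LYP-D3(BJ)/def2-SVP in the gas phase, and a barrier is counted from the reactant at its lowest located minimum. With the saddle point and the minima on both sides kept as optimised at B3LYP-D3(BJ)/def2-SVP, the barrier in electronic energy above the reactant at its lowest located minimum in the gas phase comes to 14.7 kcal/mol at B3LYP-D3(BJ)/def2-SVP, 13.8 kcal/mol at B3LYP/6-31G(d), 12.3 kcal/mol at PBE0-D3(BJ)/def2-SVP, 15.4 kcal/mol at ωB97X-D/def2-SVP and 14.7 kcal/mol at ωB97M-V/def2-TZVP. The blind forecast of 22.0 kcal/mol for the barrier in electronic energy above the reactant at its lowest located minimum at ωB97M-V/def2-TZVP//B3LYP-D3(BJ)/def2-SVP in the gas phase came out 7.3 kcal/mol too high.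

B: Does a continuum around the molecule move that?

A: Going from the gas phase to a conductor-like polarizable continuum model of acetonitrile at B3LYP-D3(BJ)/def2-SVP, in electronic energy, moves the barrier, counted from the reactant at its lowest located minimum, by 0.9 kcal/mol, which counts as about the same. Going from the gas phase to the SMD (solvation model based on density) continuum model of toluene at B3LYP-D3(BJ)/def2-SVP, in electronic energy, moves the barrier, counted from the reactant at its lowest located minimum, by 0.2 kcal/mol, which counts as about the same.

B: How do the two sides compare?

A: The calculation arrives at a reaction energy in electronic energy between the separate, relaxed molecules of the two sides at ωB97M-V/def2-TZVP//B3LYP-D3(BJ)/def2-SVP in the gas phase that comes to -0.5 kcal/mol.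

B: What does the path look like?

A: The path has a single stage, and the saddle point carries a single imaginary frequency of 450i cm-1. C5-C1 makes up 53% of the stretching of the two forming and breaking bonds in the imaginary mode, and C5-C8 makes up 47% of the stretching of the two forming and breaking bonds in the imaginary mode.

B: Start with the bond that breaks.

A: The path opens with C5-C8 measuring 1.55 Å at the reactant end of the path, and the saddle point has C5-C8 measuring 1.90 Å at the transition state. The forecast of 2.12 Å for C5-C8 came out 0.22 Å too long.

B: The bond that forms?

A: The finished bond has C5-C1 measuring 1.54 Å at the product end of the path. Back at the saddle point, the optimised structure has C5-C1 measuring 1.87 Å at the transition state. For this bond, the forecast of 2.22 Å for C5-C1 came out 0.35 Å too long.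

B: What about the bonding at the saddle point?

A: The bond orders are of Wiberg's kind, in the IAO basis and the charges are IAO charges, at B3LYP-D3(BJ)/def2-SVP. The two bonds to C5 show a bond order of 0.45 for C5-C1 at the transition state and a bond order of 0.41 for C5-C8. Around the ring stand a bond order of 1.26 for C8-C2 and a bond order of 1.45 for C7-C6. Two other ring bonds show a bond order of 1.30 for C1-C7 and a bond order of 1.40 for C6-C2.

B: And the charges?

A: The calculation sets a charge of 0.27 e on C5 at the reactant end of the path beside a charge of 0.28 e on C5 at the transition state. For the atom that C5 leaves, it sets a charge of -0.02 e on C8 at the reactant end of the path beside a charge of 0.02 e on C8 at the transition state. For the atom that receives C5, it sets a charge of -0.13 e on C1 at the reactant end of the path beside a charge of -0.14 e on C1 at the transition state.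

B: Where on the path does that place the saddle point?

A: C5-C1 stands at 47% of its change in bond order, and C5-C8 stands at 56% of its change in bond order. The two forming and breaking bonds have made 51% of their change in bond order on average, with a synchronicity of 0.91 at the transition state. As to its place on the path, the blind forecast that the transition state would be central holds: the transition state is central.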